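A: Start with the reactant, `CC(C)[S@:6](=[O:8])[S:7][CH2:2]CC#N`. S6 carries an isopropyl group and a double bond to O8, and its third neighbour is S7. S7 is bonded to C2, and C2 holds H2 and a cyanomethyl group.

B: Which bonds must change to reach the products?

A: The step as drawn is `CC(C)[S@:6](=[O:8])[S:7][CH2:2]CC#N>>CC(C)[S:6][OH:8].N#CC[CH:2]=[S:7]`. The H2-O8 bond forms, while H2-C2 and S7-S6 break. C2-S7 rises to a double bond and S6-O8 drops to a single bond.

B: And the atoms involved at the saddle point?

A: There H2, C2, S7, S6 and O8 form a ring of five atoms. The step drawn here, read from left to right, is a syn elimination of a thiosulfinate over five centres, giving a thiocarbonyl compound and a sulfenic acid.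

B: At which level was that saddle point found?

A: The saddle point and the minima on both sides were optimised at B3LYP-D3(BJ)/def2-SVP in the gas phase, and each other level is a single point on those structures.

B: What does going to another level do to the barrier, level by level? And how high is the barrier at each one?

A: Before any barrier, what follows is electronic energy at B3LYP-D3(BJ)/def2-SVP in the gas phase, with each barrier counted from the reactant at its lowest located minimum, wherever nothing else is named. Take the shifts first, beginning with the levels that keep the basis set of the geometry. In electronic energy in the gas phase, the change from B3LYP-D3(BJ)/def2-SVP to PBE0-D3(BJ)/def2-SVP//B3LYP-D3(BJ)/def2-SVP moves the barrier, counted from the reactant at its lowest located minimum, by 0.1 kcal/mol: the two values count as about the same.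

B: And the other level on that basis set?

A: In electronic energy in the gas phase, the change from B3LYP-D3(BJ)/def2-SVP to ωB97X-D/def2-SVP//B3LYP-D3(BJ)/def2-SVP raises the barrier, counted from the reactant at its lowest located minimum, by 2.1 kcal/mol.

B: Now the two levels on the other basis set.

A: In electronic energy in the gas phase, the change from B3LYP-D3(BJ)/def2-SVP to PBE0-D3(BJ)/def2-TZVP//B3LYP-D3(BJ)/def2-SVP raises the barrier, counted from the reactant at its lowest located minimum, by 5.8 kcal/mol. Then, for the remaining level, in electronic energy in the gas phase, the change from B3LYP-D3(BJ)/def2-SVP to M06-2X/def2-TZVP//B3LYP-D3(BJ)/def2-SVP raises the barrier, counted from the reactant at its lowest located minimum, by 6.9 kcal/mol.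

B: What are the barriers themselves, in that same order?

A: The step starts from a barrier that comes to 17.3 kcal/mol above the reactant at its lowest located minimum, in electronic energy at B3LYP-D3(BJ)/def2-SVP in the gas phase. The first single point gives a barrier that comes to 17.2 kcal/mol above the reactant at its lowest located minimum, in electronic energy at PBE0-D3(BJ)/def2-SVP//B3LYP-D3(BJ)/def2-SVP in the gas phase. Next comes a barrier that comes to 19.4 kcal/mol above the reactant at its lowest located minimum, in electronic energy at ωB97X-D/def2-SVP//B3LYP-D3(BJ)/def2-SVP in the gas phase. The third single point has a barrier that comes to 23.1 kcal/mol above the reactant at its lowest located minimum, in electronic energy at PBE0-D3(BJ)/def2-TZVP//B3LYP-D3(BJ)/def2-SVP in the gas phase. The last one shows a barrier that comes to 24.2 kcal/mol above the reactant at its lowest located minimum, in electronic energy at M06-2X/def2-TZVP//B3LYP-D3(BJ)/def2-SVP in the gas phase.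

B: What about the two products, once they are apart? How does the whole step come out at each level?

A: On the same structures, the step has a reaction energy that comes to 20.7 kcal/mol between the separate, relaxed molecules of the two sides, in electronic energy at B3LYP-D3(BJ)/def2-SVP in the gas phase. The first single point gives a reaction energy that comes to 23.2 kcal/mol between the separate, relaxed molecules of the two sides, in electronic energy at PBE0-D3(BJ)/def2-SVP//B3LYP-D3(BJ)/def2-SVP in the gas phase. Next comes a reaction energy that comes to 16.5 kcal/mol between the separate, relaxed molecules of the two sides, in electronic energy at ωB97X-D/def2-SVP//B3LYP-D3(BJ)/def2-SVP in the gas phase. The third single point has a reaction energy that comes to 29.4 kcal/mol between the separate, relaxed molecules of the two sides, in electronic energy at PBE0-D3(BJ)/def2-TZVP//B3LYP-D3(BJ)/def2-SVP in the gas phase. The last one shows a reaction energy that comes to 21.8 kcal/mol between the separate, relaxed molecules of the two sides, in electronic energy at M06-2X/def2-TZVP//B3LYP-D3(BJ)/def2-SVP in the gas phase.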